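Question: for the addition of `COC(=O)C(C#N)=[N+]=[N-]` to `C=C[N+](=O)[O-]`, follow the path from reactants to product and say where the transition state lies and how high the barrier is.

Answer. At the reactant end stand two separate molecules. With labels, the diazo compound is `COC(=O)[C:9](C#N)=[N+:1]=[N-:3]` and the nitroalkene is `O=[N+]([O-])[CH:5]=[CH2:4]`. In the diazo compound, C9 bears the methyl ester group and the cyano group and is drawn with a double bond to N1, which has a formal positive charge. N1 is drawn with a double bond to the terminal N3, which has a formal negative charge. In the nitroalkene, the methylene carbon C4 is doubly bonded to C5, and C5 bears the nitro group.

The product is `COC(=O)[C@:9]1(C#N)[N:1]=[N:3][C@@H:5]([N+](=O)[O-])[CH2:4]1`, a ring of five atoms as drawn: C9, N1, N3, C5 and C4. Two bonds form. C9-C4 is a new bond between the substituted diazo carbon and the methylene end of the alkene. N3-C5 is a new bond between the terminal nitrogen and the carbon that carries the nitro group. C9-N1 drops to a single bond, and C4-C5 drops to a single bond. The link between N1 and N3 is drawn double on both sides of the equation. C9 and C5 are stereocentres in the product.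

Three things are open. How many stages does the path have? Where on it does the transition state lie? How high is the barrier?

Two conventions come ahead of the numbers. For the energies, what follows is electronic energy at B3LYP-D3(BJ)/def2-SVP in the gas phase wherever nothing else is named, with each barrier counted from the complex of the two partners. For the bonds, the bond orders are of Wiberg's kind, in the IAO basis.

The place to begin looking is the pair of gaps that must close, from C9 to C4 and from N3 to C5. In the calculation, 2% into the stretch of the path in which the bonds change, the electronic energy at B3LYP-D3(BJ)/def2-SVP in the gas phase stands at 12.6 kcal/mol above the complex of the two partners; C9-C4 is 2.60 Å long (bond order 0.06), N3-C5 is 2.62 Å long (0.04).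

The next thing to look at is the top of the profile, where the reacting atoms form a ring of five atoms, with the ester carbonyl group in an s-trans arrangement to the C9-N1 bond. According to the computed path, the transition state lies at 44% of the stretch of the path in which the bonds change. There, 44% into the stretch of the path in which the bonds change, the electronic energy at B3LYP-D3(BJ)/def2-SVP in the gas phase stands at 24.5 kcal/mol above the complex of the two partners; C9-C4 is 2.12 Å long (bond order 0.42), N3-C5 is 2.20 Å long (0.33). As for its character, judged by how far the bond changes have come, the transition state is early.

How far along the path does each new bond reach the midpoint of its change? For the carbon-carbon bond, C9-C4 is half changed at 48% of the stretch of the path in which the bonds change. For the nitrogen-carbon bond, N3-C5 is half changed at 57% of that stretch. On the number of stages, the path has a single stage.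

Now the height. The geometry level yields a 24.5 kcal/mol barrier in electronic energy above the complex of the two partners at B3LYP-D3(BJ)/def2-SVP in the gas phase. A single-point energy on the same geometries returns a 25.8 kcal/mol barrier in electronic energy above the complex of the two partners at ωB97M-V/def2-TZVP//B3LYP-D3(BJ)/def2-SVP in the gas phase.

What remains is the product end, where the two gaps are to be read against the ring as drawn. Close to the end of the stretch, 96% into the stretch of the path in which the bonds change, the electronic energy at B3LYP-D3(BJ)/def2-SVP in the gas phase stands at 2.1 kcal/mol below the complex of the two partners; C9-C4 is 1.59 Å long (bond order 0.92), N3-C5 is 1.65 Å long (0.87).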